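`CC[C:7]#[N+:1][N-:5]C.CO/[CH:9]=[CH:8]/C`

I start with the ring at the saddle point: five reacting atoms, C7, N1, N5, C8 and C9. The step as drawn is `CC[C:7]#[N+:1][N-:5]C.CO/[CH:9]=[CH:8]/C>>CC[C:7]1=[N:1][N:5](C)[C@H:8](C)[C@H:9]1OC`.

I read the left side. In `CC[C:7]#[N+:1][N-:5]C`, C7 carries the ethyl group and is triple-bonded to N1. N1 bears the plus charge. N5 bears the minus charge and a methyl group. In `C/[CH:8]=[CH:9]/OC`, C9 carries the methoxy group, C8 carries a methyl group, and a double bond joins them.

Now the right side. `CC[C:7]1=[N:1][N:5](C)[C@H:8](C)[C@H:9]1OC` holds a ring of five atoms. Two bonds form: C7-C9 and N5-C8. C9-C8 drops to a single bond. C7-N1 is drawn triple on the left and double on the right. N1 stays bonded to N5 on both sides. Every substituent keeps its atom. Nothing on the right bears a formal charge.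

The step drawn here, read from left to right, is a 1,3-dipolar cycloaddition of a nitrile imine to an alkene.

Now the geometry. I take the saddle point and the minima on both sides as optimised at B3LYP-D3(BJ)/def2-SVP. Every other level here is a single point on those structures. I fix the convention before any energy. Unless something else is named, barriers are counted from the separated molecules and given in electronic energy, in the gas phase, at B3LYP-D3(BJ)/def2-SVP.

Three questions are open. What does a change of level do to the barrier? How high is the barrier at each level? What is the reaction energy at each level?

I take the shifts now, one level at a time. Going from B3LYP-D3(BJ)/def2-SVP to M06-2X/6-311+G(d,p)//B3LYP-D3(BJ)/def2-SVP, in electronic energy in the gas phase, raises the barrier, counted from the separated molecules, by 3.0 kcal/mol. Now the remaining level. Going from B3LYP-D3(BJ)/def2-SVP to ωB97X-D/def2-SVP//B3LYP-D3(BJ)/def2-SVP, in electronic energy in the gas phase, raises the barrier, counted from the separated molecules, by 2.8 kcal/mol.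

With both shifts written down, I turn to the barriers themselves. One set of structures, the saddle point and the minima on both sides as optimised at B3LYP-D3(BJ)/def2-SVP, gives a barrier in electronic energy above the separated molecules in the gas phase of 6.3 kcal/mol at B3LYP-D3(BJ)/def2-SVP, 9.3 kcal/mol at M06-2X/6-311+G(d,p) and 9.1 kcal/mol at ωB97X-D/def2-SVP.

One question remains, the two ends of the path, with the separate molecules on each side. The calculation gives a reaction energy that comes to -61.6 kcal/mol in electronic energy between the separate, relaxed molecules of the two sides at B3LYP-D3(BJ)/def2-SVP in the gas phase. Next comes a reaction energy that comes to -66.5 kcal/mol in electronic energy between the separate, relaxed molecules of the two sides at M06-2X/6-311+G(d,p)//B3LYP-D3(BJ)/def2-SVP in the gas phase. Then comes a reaction energy that comes to -70.5 kcal/mol in electronic energy between the separate, relaxed molecules of the two sides at ωB97X-D/def2-SVP//B3LYP-D3(BJ)/def2-SVP in the gas phase.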